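Two bonds have to be made in `C[C:2](=[O:8])[CH:7]=[C:1]=[O:3].C[C:6](c1c(F)c(F)c(F)c(F)c1F)=[O:4]>>C[C:2]1=[CH:7][C:1](=[O:3])[O:4][C@@:6](C)(c2c(F)c(F)c(F)c(F)c2F)[O:8]1`: O8-C6 and C1-O4. The drawing shows no bond that breaks outright. C7-C1, O8-C2 and C6-O4 each drop to a single bond, and C2-C7 rises to a double bond. The step drawn here, read from left to right, is a [4+2] cycloaddition of an alpha-oxoketene with a carbonyl compound to a 1,3-dioxin-4-one.

What has to be known now? How high is the saddle point on the way to these bonds, and which of the numbers that can be quoted for it deserves the name barrier? A height means nothing until its terms are fixed. Those terms come first: barriers are counted from the separated molecules; unless something else is named they are given in electronic energy, in the gas phase, at ωB97M-V/def2-TZVP//B3LYP-D3(BJ)/def2-SVP. For the bare electronic energy, the calculation finds a barrier of 3.2 kcal/mol in electronic energy above the separated molecules at ωB97M-V/def2-TZVP//B3LYP-D3(BJ)/def2-SVP in the gas phase.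

Does that number survive once the molecules are allowed to vibrate? With zero-point energy included, the saddle point carries a barrier of 5.0 kcal/mol in electronic energy with zero-point energy above the separated molecules at ωB97M-V/def2-TZVP//B3LYP-D3(BJ)/def2-SVP in the gas phase. And where does that correction come from? Going from electronic energy to electronic energy with zero-point energy at B3LYP-D3(BJ)/def2-SVP in the gas phase raises the barrier, counted from the separated molecules, by 1.7 kcal/mol.

The next thing to ask about is enthalpy, where the computed value is a barrier of 4.3 kcal/mol in enthalpy above the separated molecules at ωB97M-V/def2-TZVP//B3LYP-D3(BJ)/def2-SVP in the gas phase. What happens when the measure is free energy? The harmonic treatment brings a barrier of 19.0 kcal/mol in free energy (harmonic, 1 atm) above the separated molecules at ωB97M-V/def2-TZVP//B3LYP-D3(BJ)/def2-SVP in the gas phase. That correction can be checked on its own: going from electronic energy to free energy (harmonic, 1 atm) at B3LYP-D3(BJ)/def2-SVP in the gas phase raises the barrier, counted from the separated molecules, by 15.7 kcal/mol.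

The harmonic treatment is itself a choice, so the low modes need a separate look. Treated that way, the step has a barrier of 19.7 kcal/mol in free energy (low modes after Grimme, 1 atm) above the separated molecules at ωB97M-V/def2-TZVP//B3LYP-D3(BJ)/def2-SVP in the gas phase.

One choice is still open. A standard state is the reference to which a free energy refers, and for dissolved species it is a fixed concentration of each species. On that reference the harmonic figure is a barrier of 17.1 kcal/mol in free energy (harmonic, 1 M) above the separated molecules at ωB97M-V/def2-TZVP//B3LYP-D3(BJ)/def2-SVP in the gas phase. The treatment of low modes on the same reference gives a barrier of 17.9 kcal/mol in free energy (low modes after Grimme, 1 M) above the separated molecules at ωB97M-V/def2-TZVP//B3LYP-D3(BJ)/def2-SVP in the gas phase.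

Where does the step lead? The step has a reaction energy of -15.4 kcal/mol in electronic energy between the minima at the two ends of the path at B3LYP-D3(BJ)/def2-SVP in the gas phase. It also has a reaction energy of -17.4 kcal/mol in electronic energy between the minima at the two ends of the path at ωB97M-V/def2-TZVP//B3LYP-D3(BJ)/def2-SVP in the gas phase.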